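The groups at the reacting atoms can be read directly from the drawn reaction, `C[N+:1](=[CH2:9])[N-:5]C(=O)C(F)(F)F.CC(=O)[C:7]#[CH:8]>>CC(=O)[C:7]1=[CH:8][CH2:9][N:1](C)[N:5]1C(=O)C(F)(F)F`.

The step drawn here, read from left to right, is a 1,3-dipolar cycloaddition of an azomethine imine to an alkyne.

The azomethine imine `C[N+:1](=[CH2:9])[N-:5]C(=O)C(F)(F)F` carries a methyl group on N1, which bears the formal positive charge and is double-bonded to C9, a carbon with two hydrogen atoms. N1 is also bonded to N5, which bears the formal negative charge and a trifluoroacetyl group attached through its carbonyl carbon. The alkyne `CC(=O)[C:7]#[CH:8]` is terminal: C8 bears a hydrogen atom, and C7 bears an acetyl group, whose carbonyl carbon stands directly next to the triple bond.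

C9 and N5, the two ends of the three-atom unit, are the atoms that bond to the alkyne. C9 bonds to C8 and N5 bonds to C7, and C9-C8 and N5-C7 are the two new bonds. C9-N1 drops to a single bond. The product `CC(=O)[C:7]1=[CH:8][CH2:9][N:1](C)[N:5]1C(=O)C(F)(F)F` contains a new five-membered ring made up of N1, N5, C7, C8 and C9. The triple bond of the alkyne is now the ring double bond C8-C7, with the acetyl group on C7 and a hydrogen atom on C8. C9 is now a ring methylene group, and N1 and N5 are neutral, each with three single bonds.

Both barriers are electronic energies in the gas phase, counted from the separated molecules, on geometries from B3LYP-D3(BJ)/def2-SVP. At M06-2X/def2-TZVP this step's barrier is 14.9 kcal/mol, at ωB97M-V/def2-TZVP 13.4 kcal/mol: a move by -1.5 kcal/mol. Computed alike, 392 steps of its class show a median move of -1.1 kcal/mol; eight of ten are found in the span from -1.6 kcal/mol to -0.5 kcal/mol: this step lies inside that span. The ωB97M-V/def2-TZVP barrier of a next step computed alike is estimated from its M06-2X/def2-TZVP barrier by adding the class's median, and 0.6 kcal/mol is the allowance: of the steps counted, eight of ten or more bear that out. With nothing added this step's barriers at M06-2X/def2-TZVP and at ωB97M-V/def2-TZVP lie 1.5 kcal/mol apart; the sum with the median is 13.8 kcal/mol, 0.4 kcal/mol the distance left: within the allowance. This step belongs to the 392 steps counted.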